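`O=c1o[cH:7][cH:2][cH:6][c:8]1F.c1ccc([C:4]#[CH:9])nc1>>O=C1O[C@@H:7]2[CH:2]=[CH:6][C@@:8]1(F)[C:4](c1ccccn1)=[CH:9]2`

`O=c1o[cH:7][cH:2][cH:6][c:8]1Cl.c1ccc([C:4]#[CH:9])nc1>>O=C1O[C@H:7]2[CH:2]=[CH:6][C@:8]1(Cl)[C:4](c1ccccn1)=[CH:9]2`

One class holds both reactions shown: taken from left to right as drawn, either one is a Diels-Alder reaction of a 2-pyrone with an alkyne.

The fluoro member and the chloro member differ in one group, the halogen on C8: a fluorine atom in the fluoro member, a chlorine atom in the chloro member. The left-hand side of each reaction holds two molecules. One is the pyrone that carries the halogen; the other is an alkyne, the same in both members, with a pyridyl group on C4 and a hydrogen atom on the terminal carbon C9. The right-hand side of each reaction holds one molecule, a bridged bicyclic lactone. It has two bonds that the left-hand side lacks, C8-C4 and C7-C9, and each links a pyrone carbon to an alkyne carbon. C7 and C8 are the bridgeheads of the product. No connection between two atoms is gone; the drawn bond orders account for the remaining differences. C2-C7 drops to a single bond, and C8-C6 drops to a single bond. C6-C2 rises to a double bond. C4-C9 is a triple bond on the left-hand side and a double bond on the right-hand side. On the left-hand side, the halogen sits on C8, an atom of the C8-C6 double bond, whose other ring neighbour is the carbonyl carbon. On the right-hand side, the halogen sits on the bridgehead C8, which is bonded to the halogen, the carbonyl carbon, C6 and C4. On both sides the group stands directly on an atom whose bonds change.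

Either member's reaction energy is a difference between the separate, relaxed molecules of the two sides: right-hand side less left-hand side; neither the kind of energy nor the medium changes: each number is an electronic reaction energy in the gas phase; the four numbers rest on the structures optimised at B3LYP-D3(BJ)/def2-SVP; two reaction energies within 1.0 kcal/mol of each other are too close to call; otherwise the more negative one is named as the lower.

The fluoro member's reaction energy at B3LYP-D3(BJ)/def2-SVP amounts to -40.8 kcal/mol, the chloro member's to -36.2 kcal/mol; the two differ by 4.6 kcal/mol, with the fluoro member the lower.

At ωB97M-V/def2-TZVP the reaction energy of the fluoro member is -41.8 kcal/mol and that of the chloro member -38.2 kcal/mol: a difference of 3.6 kcal/mol, and the fluoro member lies lower.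

Subtracting the fluoro member's reaction energy from the chloro member's gives the energy of a formal exchange: the chloro member's reaction forwards, the fluoro member's backwards.

As the level changes, the fluoro member's reaction energy shifts by -1.0 kcal/mol, the chloro member's by -2.0 kcal/mol; the difference reads +4.6 kcal/mol at B3LYP-D3(BJ)/def2-SVP and +3.6 kcal/mol at ωB97M-V/def2-TZVP and so changes by 1.0 kcal/mol.

For 533 pairs from 315 reactions of the class, signs aside, the median is 1.9 kcal/mol for a reaction energy's shift and 0.4 kcal/mol for a difference's change, and 0.9 kcal/mol bounds the change in eight pairs out of ten; 414 pairs can be ranked at B3LYP-D3(BJ)/def2-SVP, and at ωB97M-V/def2-TZVP the ranking is unchanged in 391, reversed in none and lost, as too close, in 23; that count includes this pair.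

For a pair of the class that was not counted, carry the difference at B3LYP-D3(BJ)/def2-SVP over unchanged; eight times out of ten the difference at ωB97M-V/def2-TZVP lies within 0.9 kcal/mol of that; of the 414 ranked pairs the ranking survives in 391; the 0.4 kcal/mol of a difference compares with 1.9 kcal/mol for a reaction energy on its own: at least double; the accuracy of either level is not what these counts test.

In this pair the difference changes by 1.0 kcal/mol, outside the rule's 0.9 kcal/mol; the ranking is the same both times: the fluoro member lies lower at B3LYP-D3(BJ)/def2-SVP and at ωB97M-V/def2-TZVP.

How often such an estimate holds was counted on some computed cases of the class; for further cases it may hold less often.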